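The bonds to make and break stand in `CC(C)C[SiH2:9][C:6](C)=[O:8]>>CC(C)C[SiH2:9][O:8][C:6]C`: Si9-O8 forms and Si9-C6 breaks. As drawn, from left to right, this step is a 1,2-shift of silicon from carbon to oxygen in an acylsilane. The reactant, `C[C:6](=[O:8])[SiH2:9]CC(C)C`, is a silane whose silicon atom Si9 carries two hydrogens, an isobutyl group and an acetyl group, the last attached through its carbonyl carbon C6. On this side C6 bears a methyl group and a double bond to O8, and O8 is a terminal oxygen with no bond to silicon. The product, `C[C:6][O:8][SiH2:9]CC(C)C`, is an isomer of the reactant and a siloxycarbene. In it O8 is a bridging oxygen between Si9 and C6. C6-O8 drops to a single bond. C6 is drawn as a neutral, divalent carbon with no hydrogen on it, its two bonds running to the methyl carbon and to O8. Si9 has four bonds on each side of the arrow. Throughout this class one molecule becomes another; each reaction energy is the difference between the reactant and the product, each at its lowest located minimum: what the product side has, less what the reactant side has; geometries, harmonic frequencies and energies are all computed at B3LYP-D3(BJ)/def2-SVP in the gas phase; each species counts as an ideal gas at 1 atm, 298.15 K. This step has an electronic reaction energy of 33.3 kcal/mol; in free energy it stands at 32.7 kcal/mol: a correction of -0.6 kcal/mol. -0.1 kcal/mol is the entropy term by itself: with the count of molecules unchanged, translation carries over and rotation nearly so; beside the entropy term stands -0.5 kcal/mol of zero-point energy and thermal enthalpy. For the 14,077 computed steps of whatever class in which one molecule becomes another, the largest with 26 non-hydrogen atoms, the median of the corrections is 0.0 kcal/mol and four in five fall between -1.7 kcal/mol and +2.8 kcal/mol; for any such step of a class not counted here the electronic reaction energy stands as the estimate; margin 2.8 kcal/mol. Counting this class alone, 105 steps give a median correction of -0.8 kcal/mol, four in five between -1.5 kcal/mol and -0.1 kcal/mol; the step told here stands inside that range. To estimate the reaction energy in free energy of a further step of this class, take 0.8 kcal/mol off its electronic reaction energy and allow 0.7 kcal/mol (how far that range reaches from its median); the two margins come from how far the corrections scatter; the error of the level itself is in neither. Here the rule by the count of molecules leaves 33.3 kcal/mol as it stands, and the calculation gives 32.7 kcal/mol: a gap of 0.6 kcal/mol, inside that rule's margin of 2.8 kcal/mol. With the class known, 33.3 kcal/mol less 0.8 kcal/mol comes to 32.5 kcal/mol, which leaves 0.2 kcal/mol to the computed 32.7 kcal/mol, inside the class's margin of 0.7 kcal/mol; the nearer estimate is the class's.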